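In `C/[N:3]=[C:7](\N)[O:5][CH:6]=O` the carbon C7 carries three neighbours: the imine nitrogen N3, which bears a methyl group, an amino group, and the oxygen O5. O5 in turn holds the formyl carbon C6, which has one hydrogen and a carbonyl oxygen of its own. N3 and C6 are thus separated by two atoms, C7 and O5.

What must change to reach `C[N:3]([CH:6]=O)[C:7](N)=[O:5]`? The formyl group moves from oxygen to nitrogen. C6-N3 forms and C6-O5 breaks. In the drawn structures C7-O5 rises to a double bond, and C7-N3 drops to a single bond. The methyl group, the amino group and the formyl carbonyl oxygen stay where they are.

What shape does the saddle point take? N3, C7, O5 and C6 are the reacting atoms, and at the saddle point they form a ring of four atoms.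

How high is the climb to that ring? A convention is needed here: unless something else is named, an energy here is an electronic energy at B3LYP-D3(BJ)/def2-SVP in the gas phase, and a barrier is counted from the minimum at the reactant end of the path. The saddle point and the minima on both sides were optimised at that level, and there the calculation gives a 19.1 kcal/mol barrier in electronic energy above the minimum at the reactant end of the path at B3LYP-D3(BJ)/def2-SVP in the gas phase. For the whole step it gives a reaction energy of -26.3 kcal/mol in electronic energy between the minima at the two ends of the path at B3LYP-D3(BJ)/def2-SVP in the gas phase.

How much does the number move when another level is applied as a single point to the same structures? The nearest level by name comes next. The calculation gives a 19.0 kcal/mol barrier in electronic energy above the minimum at the reactant end of the path at B3LYP/def2-SVP//B3LYP-D3(BJ)/def2-SVP in the gas phase. Set against the geometry's own level, in electronic energy in the gas phase, the change from B3LYP-D3(BJ)/def2-SVP to B3LYP/def2-SVP//B3LYP-D3(BJ)/def2-SVP moves the barrier, counted from the minimum at the reactant end of the path, by 0.1 kcal/mol, which counts as about the same. Between the two minima the calculation then gives a reaction energy of -25.3 kcal/mol in electronic energy between the minima at the two ends of the path at B3LYP/def2-SVP//B3LYP-D3(BJ)/def2-SVP in the gas phase.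

What does the third level do, whose name differs in both of its parts? Here the calculation gives a 20.0 kcal/mol barrier in electronic energy above the minimum at the reactant end of the path at ωB97M-V/def2-TZVP//B3LYP-D3(BJ)/def2-SVP in the gas phase, and for the step as a whole a reaction energy of -23.8 kcal/mol in electronic energy between the minima at the two ends of the path at ωB97M-V/def2-TZVP//B3LYP-D3(BJ)/def2-SVP in the gas phase. As for the distance from the starting value, in electronic energy in the gas phase, the change from B3LYP-D3(BJ)/def2-SVP to ωB97M-V/def2-TZVP//B3LYP-D3(BJ)/def2-SVP moves the barrier, counted from the minimum at the reactant end of the path, by 0.9 kcal/mol, which counts as about the same.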